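The bonds to be made and broken in `C[Si-:5](C)[S@H+:6]CCC(F)(F)F>>C[SiH:5](C)[S:6]CCC(F)(F)F` are Si5-H6, which forms, and S6-H6, which breaks. As drawn, from left to right, this step is a shift of a hydrogen from sulfur to silicon in the Lewis adduct of a silylene with a single thiol molecule, the second half of the insertion into the S-H bond, computed in the gas phase. In the reactant, Si5 carries two methyl groups and a formal negative charge, and its third neighbour is S6. The two formal charges stand on adjacent atoms: S6 carries the positive one and has three neighbours, namely Si5, H6 and a carbon chain. H6 is the one hydrogen on S6, and Si5 bears none in the reactant. The chain has three carbons, two methylene units and then a trifluoromethyl group at its end. What is new in the product is the Si5-H6 bond. Si5 now bears the former H6, its two methyl groups and S6, four neighbours in all, and S6 has two neighbours, Si5 and the chain. Both atoms are formally neutral in the product. Gas phase, electronic energies, barriers from the reactant at its lowest located minimum; the geometries come from B3LYP-D3(BJ)/def2-SVP. Between B3LYP-D3(BJ)/def2-SVP and ωB97M-V/def2-TZVP this step's barrier moves by +2.5 kcal/mol: from 10.6 kcal/mol to 13.1 kcal/mol. For that change the class's median is +3.7 kcal/mol over 141 steps computed alike; eight of ten lie between +2.9 kcal/mol and +4.8 kcal/mol; this step lies under the lower end of that span. For a next step computed alike, put the ωB97M-V/def2-TZVP barrier at the B3LYP-D3(BJ)/def2-SVP barrier plus the class's median, allowance 1.1 kcal/mol: no fewer than eight of ten counted steps lay within the allowance. With no median added, this step's two barriers, 10.6 kcal/mol and 13.1 kcal/mol, are 2.5 kcal/mol apart; the sum with the median is 14.3 kcal/mol, 1.2 kcal/mol the distance left: outside the allowance. None of the 141 steps counted is this step.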